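Same two starting molecules on both paths: the dipole `N#CC[C:8]#[N+:4][S-:6]` and `C[C:5](C)=[N:2]C(F)(F)F`. The dipole is a chain: C8 carries the cyanomethyl group and is triple-bonded to N4, and N4 is bonded to S6, with the formal plus on N4 and the formal minus on S6. In the second molecule, C5 carries two methyl groups and is double-bonded to N2, and N2 carries the trifluoromethyl group. What differs is which end of the dipole meets which end of N2-C5.

The carbon to dipole sulfur path joins S6 to C5 and C8 to N2: `N#CC[C:8]#[N+:4][S-:6].C[C:5](C)=[N:2]C(F)(F)F>>C[C:5]1(C)[S:6][N:4]=[C:8](CC#N)[N:2]1C(F)(F)F`. Its product is `C[C:5]1(C)[S:6][N:4]=[C:8](CC#N)[N:2]1C(F)(F)F`. The carbon to dipole carbon path joins the ends the other way round, C8 to C5 and S6 to N2: `N#CC[C:8]#[N+:4][S-:6].C[C:5](C)=[N:2]C(F)(F)F>>C[C:5]1(C)[C:8](CC#N)=[N:4][S:6][N:2]1C(F)(F)F`. The carbon to dipole carbon path: this way round is one of two ways in which these two partners could add; calculation alone does not settle which way such partners take in an experiment. Its product is `CC1(C)C(CC#N)=NSN1C(F)(F)F`.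

Common ground: two bonds form on each path, and each product is a five-membered ring. In both products C8-N4 is drawn as a double bond, and N2-C5 drops to a single bond. S6 ends up bonded to N4 and C5 on one path, and to N4 and N2 on the other.

Open questions for these notes: how far have the new bonds come at each transition state, how high is each barrier, and what charges do the reacting atoms carry at each saddle point?

Bonds now, with one convention to fix: charges are IAO charges and bond orders are Wiberg bond orders in the IAO basis, at B3LYP-D3(BJ)/def2-SVP. Take the sulfur pairing: C8-N2 has covered 29% of the way to its product bond order at the transition state of the carbon to dipole sulfur path, and S6-C5 has covered 30% of the way to its product bond order. Comparing its two new bonds, S6-C5 and C8-N2 are about equally far along at the transition state of the carbon to dipole sulfur path. Turning to the other pairing, C8-C5 has covered 39% of the way to its product bond order at the transition state of the carbon to dipole carbon path, and S6-N2 has covered 29% of the way to its product bond order. And the position of the saddle points along their paths? The transition state is early in both paths.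

Next the energies, and a note to self before any of them: read every energy as electronic energy at ωB97M-V/def2-TZVP on geometries from B3LYP-D3(BJ)/def2-SVP in the gas phase unless the sentence names something else, and every barrier as measured from the separated molecules. Both barriers come from the common zero of the two separated molecules, and one sentence carries them: going from the carbon to dipole sulfur path to the carbon to dipole carbon path raises the barrier in electronic energy above the separated molecules at ωB97M-V/def2-TZVP//B3LYP-D3(BJ)/def2-SVP in the gas phase by 12.2 kcal/mol, from 2.2 kcal/mol to 14.4 kcal/mol. The verdict on the two computed routes: the carbon to dipole sulfur path is favoured over the carbon to dipole carbon path, of the paths computed. The level used for the geometries has its own pair of barriers: the barrier in electronic energy above the separated molecules at B3LYP-D3(BJ)/def2-SVP in the gas phase on the carbon to dipole sulfur path, -2.9 kcal/mol, is lower than that on the carbon to dipole carbon path, 8.7 kcal/mol. And the two ring products? The reaction energy in electronic energy between the separate, relaxed molecules of the two sides at ωB97M-V/def2-TZVP//B3LYP-D3(BJ)/def2-SVP in the gas phase on the carbon to dipole sulfur path, -47.6 kcal/mol, is lower than that on the carbon to dipole carbon path, -39.8 kcal/mol.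

Back to the transition states, this time for their charges, beginning with the atoms of the second molecule. The sulfur pairing shows C5 with a charge of 0.21 e at the transition state of the carbon to dipole sulfur path beside N2 with a charge of -0.34 e. The carbon pairing shows C5 with a charge of 0.17 e at the transition state of the carbon to dipole carbon path beside N2 with a charge of -0.36 e. On the dipole, S6 comes next: the charge on S6 at the transition state of the carbon to dipole carbon path, 0.23 e, is more positive than that at the transition state of the carbon to dipole sulfur path, -0.03 e. At the carbon end of the dipole, the charge on C8 at the transition state of the carbon to dipole sulfur path, 0.17 e, is more positive than that at the transition state of the carbon to dipole carbon path, 0.07 e.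

Does the charge on C8 go along with the barrier in this pair?

In this pair the lower barrier in electronic energy above the separated molecules at ωB97M-V/def2-TZVP//B3LYP-D3(BJ)/def2-SVP in the gas phase goes with the more positive charge on C8 at the transition state.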